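The forecaster could see the two drawn structures, the list of changing bonds and the setting of the calculation; it could see no length, no bond order and no energy. The reactant is `COCCC=O`, an open chain with an aldehyde group at one terminus and a methoxy group at the other. The product is `O[C@@H]1CCOC1`, a five-membered ring ether that bears a hydroxyl group. With labels the step reads `C(C[CH:1]=[O:6])O[CH3:3]>>C1C[C@@H:1]([OH:6])[CH2:3]O1`. Between the two drawings C3-C1 forms, which closes the ring. O6-H3 forms and C3-H3 breaks. C1-O6 drops to a single bond. The four reacting atoms C3, H3, O6 and C1 make up a ring of four at the saddle point.

The forecaster reasoned that the hydrogen would be handed over to the carbonyl oxygen while the carbon-carbon bond closed in the same motion. It reasoned that the donor carbon is saturated and has no neighbouring pi system to spread the developing electron deficiency. The forecaster thought that the lone pairs of the adjacent ether oxygen would help somewhat. It argued that a strong bond from carbon to hydrogen and a carbonyl pi bond would have to be given up at once. The barrier was therefore expected to be costly. The forecaster judged that the bonds gained should slightly outweigh the bonds given up. From a costly barrier with little driving force it inferred that the transition state should be central, that the forming carbon-carbon bond would still be long, and that the hydrogen would be roughly shared between its two partners.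

The data set of Grambow, Pattanaik and Green reports no path followed down from this saddle point; it checked that the motion of the imaginary mode fits the bonds that change. The saddle point and the energies at ωB97X-D3/def2-TZVP are the set's: enthalpies in the gas phase, each side as the set optimised it. Ours, at B3LYP-D3(BJ)/def2-SVP on the set's geometries, are the bond orders (Wiberg, IAO basis), the IAO charges and any energy named at that level.

For the geometry of the saddle point the calculation gives C3-C1 at 1.96 Å and O6-H3 at 1.35 Å and C3-H3 at 1.36 Å at the transition state. For reference, the calculation gives C3-H3 at 1.10 Å in the reactant, and on the other side C3-C1 at 1.52 Å in the product. On the shares of change in bond order: C3-H3 has made 70% of its change in bond order at the transition state, and C3-C1 has made 44% of its change in bond order. For the third bond, O6-H3 has made 26% of its change in bond order. As a mean, on average the three forming and breaking bonds stand at 46% of their change in bond order. The hydrogen carries 0.37 e on H3, and the calculation puts -0.65 e on O6.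

The energies come next. The calculation gives a barrier above the reactant that comes to 75.6 kcal/mol. It gives a reaction energy of -6.5 kcal/mol. For the back reaction it gives a reverse barrier above the product that comes to 82.1 kcal/mol.

The verdicts are taken item by item. On the ring-closing bond: the blind forecast of 2.15 Å for C3-C1 at the transition state was 0.19 Å too long. On the bond from carbon to hydrogen: the forecast of 1.35 Å for C3-H3 was 0.01 Å too short, which counts as a hit. On the position of the saddle point: the blind forecast that the transition state would be central holds: the transition state is central. On the height: the blind forecast of 55.0 kcal/mol for the barrier was 20.6 kcal/mol too low.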